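In `C[N:8]=[N+:3]=[N-:4].CN(C)C(=O)[CH:5]=[CH2:6]>>CN(C)C(=O)[C@@H:5]1[N:4]=[N:3][N:8](C)[CH2:6]1`, a methyl group sits on N8 at one end of the chain of three nitrogens, N3 stands in the middle of that chain, and N4 at the other end carries no substituent. On the alkene, C5 bears the dimethylamide group and one hydrogen, and C6 is a methylene end. The step drawn here, read from left to right, is a 1,3-dipolar cycloaddition of an azide to an alkene. Two bonds form: N8-C6 joins the nitrogen with the methyl group to the methylene end, and N4-C5 joins the terminal nitrogen to the carbon with the dimethylamide group. The drawn product holds a five-membered ring of C5, N4, N3, N8 and C6. N8-N3 drops to a single bond, and C6-C5 drops to a single bond.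

The saddle point and the minima on both sides were optimised at B3LYP-D3(BJ)/def2-SVP in the gas phase. At the saddle point the reacting atoms form a ring of five atoms, and the structure is s-cis: the oxygen of the carbonyl group on C5 lies on the same side of its bond to C5 as the double bond C6-C5. How high is this saddle point above the separated molecules at the level of its own geometry? What energy separates the two sides of the reaction? What does each other level give for the same structures, and how far does its barrier stand from the first one?

Unless something else is named, an energy here is an electronic energy at B3LYP-D3(BJ)/def2-SVP in the gas phase and a barrier is counted from the separated molecules. The calculation finds a barrier of 8.0 kcal/mol in electronic energy above the separated molecules at B3LYP-D3(BJ)/def2-SVP in the gas phase. Beside it stands a -31.4 kcal/mol reaction energy in electronic energy between the separate, relaxed molecules of the two sides at B3LYP-D3(BJ)/def2-SVP in the gas phase. Every other level is a single point on the structures already optimised.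

The first of these, B3LYP/def2-SVP, keeps the functional and basis set and leaves the dispersion term out. That level yields a barrier of 14.9 kcal/mol in electronic energy above the separated molecules at B3LYP/def2-SVP//B3LYP-D3(BJ)/def2-SVP in the gas phase. With it comes a -25.6 kcal/mol reaction energy in electronic energy between the separate, relaxed molecules of the two sides at B3LYP/def2-SVP//B3LYP-D3(BJ)/def2-SVP in the gas phase. At B3LYP-D3(BJ)/def2-SVP, in electronic energy, the D3(BJ) dispersion term lowers the barrier, counted from the separated molecules, by 6.9 kcal/mol.

PBE0-D3(BJ)/def2-SVP comes next, with a second functional on the same basis set. Its result for the step is a barrier of 7.5 kcal/mol in electronic energy above the separated molecules at PBE0-D3(BJ)/def2-SVP//B3LYP-D3(BJ)/def2-SVP in the gas phase. For the two sides it has a -39.5 kcal/mol reaction energy in electronic energy between the separate, relaxed molecules of the two sides at PBE0-D3(BJ)/def2-SVP//B3LYP-D3(BJ)/def2-SVP in the gas phase. With B3LYP-D3(BJ)/def2-SVP as the reference, PBE0-D3(BJ)/def2-SVP//B3LYP-D3(BJ)/def2-SVP moves the barrier, counted from the separated molecules, by no more than 0.5 kcal/mol, in electronic energy in the gas phase: the two values count as about the same.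

That second functional comes back next with another basis set. This single point yields a barrier of 10.7 kcal/mol in electronic energy above the separated molecules at PBE0-D3(BJ)/def2-TZVP//B3LYP-D3(BJ)/def2-SVP in the gas phase. Beside it stands a -33.9 kcal/mol reaction energy in electronic energy between the separate, relaxed molecules of the two sides at PBE0-D3(BJ)/def2-TZVP//B3LYP-D3(BJ)/def2-SVP in the gas phase. With B3LYP-D3(BJ)/def2-SVP as the reference, PBE0-D3(BJ)/def2-TZVP//B3LYP-D3(BJ)/def2-SVP gives a barrier, counted from the separated molecules, that is 2.7 kcal/mol higher, in electronic energy in the gas phase.

M06-2X/6-311+G(d,p) ends the series, with a third functional and a third basis set. Here the step has a barrier of 11.9 kcal/mol in electronic energy above the separated molecules at M06-2X/6-311+G(d,p)//B3LYP-D3(BJ)/def2-SVP in the gas phase. For the two sides there is a -34.0 kcal/mol reaction energy in electronic energy between the separate, relaxed molecules of the two sides at M06-2X/6-311+G(d,p)//B3LYP-D3(BJ)/def2-SVP in the gas phase. With B3LYP-D3(BJ)/def2-SVP as the reference, M06-2X/6-311+G(d,p)//B3LYP-D3(BJ)/def2-SVP gives a barrier, counted from the separated molecules, that is 3.9 kcal/mol higher, in electronic energy in the gas phase.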